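Let us start with the groups you can read off the structures, on and next to the reacting atoms: `[H]/N=[C:7](N)\[N+:2](=[N:9]/[H])[NH-:8]>>[H]/N=[C:7](/N)[NH:8]/[N:2]=[N:9]/[H]`. A class means here the same pattern of bonds that form, break or change their order, between the same elements; its members are steps of two public data sets, computed anew.

What do you see on the left? You see an open-chain molecule with two formal charges drawn on it, one positive and one negative, and a net charge of zero. C7 carries an imino group, whose nitrogen holds one hydrogen, and an amino group, and its third neighbour is N2. So all three neighbours of C7 are nitrogen atoms. N2 is the positive centre: it is bonded to C7, to N8 by a single bond, and to N9 by a double bond. N9 carries one hydrogen. And N8? It carries one hydrogen as well, and the negative charge. You therefore have three nitrogens in a row, N8, N2 and N9, with the carbon and its two groups attached to the middle one.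

Which bonds change? On the right, C7 is attached to N8. So N8-C7 forms and C7-N2 breaks, in the same step, and the carbon with its imino and amino groups passes from the middle nitrogen of the row to its end.

What is new in the product? N8 now stands between C7 and N2 and keeps its hydrogen, N2 has two neighbours, and both formal charges are gone. Each hydrogen keeps its nitrogen, and the double bond between N2 and N9 is drawn on both sides.

Gas phase, electronic energies, barriers from the minimum at the reactant end of the path; the geometries come from B3LYP-D3(BJ)/def2-SVP. The barrier of this step: 42.6 kcal/mol at B3LYP/def2-SVP; 42.8 kcal/mol at B3LYP-D3(BJ)/def2-SVP; the move, +0.2 kcal/mol. The 59 steps of its class computed alike show +0.3 kcal/mol in the median for that change, eight of ten between -0.6 kcal/mol and +0.7 kcal/mol: this step lies inside that span. A small median move, +0.3 kcal/mol: what counts on a next step of this class computed alike is the allowance, 0.9 kcal/mol around the barrier at B3LYP/def2-SVP with the median added: it held in eight of ten or more of these steps. For this step too the sum came within the allowance: 42.9 kcal/mol, 0.1 kcal/mol from its barrier at B3LYP-D3(BJ)/def2-SVP; with nothing added the two barriers lie 0.2 kcal/mol apart; this step is one of the 59 steps counted.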